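`CO[c:9]1[cH:3][cH:6]o[cH:4]1.CC(C)OC[CH:5]=[O:8]`

The five-membered ring carries its methoxy group on C9, and C9 is bonded to C4, one of the two ring carbons flanking the ring oxygen. The other flanking carbon, C6, is bonded to C3. The aldehyde bears an isopropoxymethyl chain on its carbonyl carbon C5, which is double-bonded to O8. The reaction as drawn is `CO[c:9]1[cH:3][cH:6]o[cH:4]1.CC(C)OC[CH:5]=[O:8]>>CO[C:9]1=[CH:3][C@@H:6]2O[C@H:4]1[O:8][C@H:5]2COC(C)C`. As drawn, from left to right, this step is a hetero-Diels-Alder reaction of a diene with a heterodienophile. Two bonds form, C6-C5 and C4-O8. In the oxygen-bridged bicycle that results, C3-C9 gains double-bond character and C5-O8 drops to a single bond.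

The forecaster reasoned that the aldehyde would be a poor dienophile because its strong carbon-oxygen pi bond would be repaid less generously by a new carbon-oxygen sigma bond than by a carbon-carbon one. It reasoned that the ether chain would activate the aldehyde only weakly. The forecaster expected the furan to be a reluctant diene. Both reluctances were expected to show in the barrier. The forecaster judged that the loss of the aromatic ring would largely offset the gain of two sigma bonds, and it reasoned that the product should still lie below the separated molecules.

To put figures on this, unless the sentence names something else, read every energy as electronic energy at ωB97M-V/def2-TZVP on geometries from B3LYP-D3(BJ)/def2-SVP in the gas phase and every barrier as measured from the separated molecules. The calculation gives a 22.8 kcal/mol barrier in electronic energy above the separated molecules at ωB97M-V/def2-TZVP//B3LYP-D3(BJ)/def2-SVP in the gas phase. The blind forecast of 23.0 kcal/mol for the barrier in electronic energy above the separated molecules at ωB97M-V/def2-TZVP//B3LYP-D3(BJ)/def2-SVP in the gas phase was 0.2 kcal/mol too high, which counts as a hit.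

The two partners also form a complex, and measured from it the path shows a 28.6 kcal/mol barrier in electronic energy above the complex of the two partners at ωB97M-V/def2-TZVP//B3LYP-D3(BJ)/def2-SVP in the gas phase. Counted from the complex of the two partners the barrier in electronic energy at B3LYP-D3(BJ)/def2-SVP in the gas phase is 8.0 kcal/mol higher than counted from the separated molecules. The depth of the complex is no sharp number here: in a double-zeta basis close partners borrow each other's basis functions, and that lowers both the complex and the transition state by a few kcal/mol against the separated molecules.

The next thing to vary is the level of theory, on unchanged geometries. The barrier in electronic energy above the separated molecules in the gas phase, always with the saddle point and the minima on both sides as optimised at B3LYP-D3(BJ)/def2-SVP, comes to 20.3 kcal/mol at B3LYP-D3(BJ)/def2-SVP, 24.2 kcal/mol at B3LYP-D3(BJ)/def2-TZVP, 16.7 kcal/mol at PBE0-D3(BJ)/def2-SVP and 22.8 kcal/mol at ωB97M-V/def2-TZVP. One step keeps the functional and changes the basis, and here with B3LYP-D3(BJ)/def2-SVP as the reference, B3LYP-D3(BJ)/def2-TZVP//B3LYP-D3(BJ)/def2-SVP gives a barrier, counted from the separated molecules, that is 3.9 kcal/mol higher, in electronic energy in the gas phase. Another keeps the basis and changes the functional, and here with B3LYP-D3(BJ)/def2-SVP as the reference, PBE0-D3(BJ)/def2-SVP//B3LYP-D3(BJ)/def2-SVP gives a barrier, counted from the separated molecules, that is 3.6 kcal/mol lower, in electronic energy in the gas phase.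

Continuum solvent comes last. Going from the gas phase to a conductor-like polarizable continuum model of acetonitrile at B3LYP-D3(BJ)/def2-SVP, in electronic energy, moves the barrier, counted from the separated molecules, by 0.6 kcal/mol: the two values count as about the same, and going from the gas phase to the SMD (solvation model based on density) continuum model of acetonitrile at B3LYP-D3(BJ)/def2-SVP, in electronic energy, moves the barrier, counted from the separated molecules, by 0.5 kcal/mol: the two values count as about the same. Turning to the other solvent, going from the gas phase to a conductor-like polarizable continuum model of toluene at B3LYP-D3(BJ)/def2-SVP, in electronic energy, moves the barrier, counted from the separated molecules, by 0.4 kcal/mol: the two values count as about the same, and going from the gas phase to the SMD (solvation model based on density) continuum model of toluene at B3LYP-D3(BJ)/def2-SVP, in electronic energy, moves the barrier, counted from the separated molecules, by 0.4 kcal/mol: the two values count as about the same.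

Where does the step lead? The path has a reaction energy of 3.8 kcal/mol in electronic energy between the minima at the two ends of the path at ωB97M-V/def2-TZVP//B3LYP-D3(BJ)/def2-SVP in the gas phase. It also has a reaction energy of 9.6 kcal/mol in electronic energy between the minima at the two ends of the path at B3LYP-D3(BJ)/def2-SVP in the gas phase. The two sides have a reaction energy of -5.9 kcal/mol in electronic energy between the separate, relaxed molecules of the two sides at ωB97M-V/def2-TZVP//B3LYP-D3(BJ)/def2-SVP in the gas phase. The blind forecast of -7.0 kcal/mol for the reaction energy in electronic energy between the separate, relaxed molecules of the two sides at ωB97M-V/def2-TZVP//B3LYP-D3(BJ)/def2-SVP in the gas phase was 1.1 kcal/mol too low, which counts as a hit.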